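Which bonds does the step `C[SiH:5](C)[C:8](C1OCCO1)=[O:7]>>C[SiH:5](C)[O:7][C:8]C1OCCO1` make and break, and how does it stand in its class?

Si5 in the reactant `C[SiH:5](C)[C:8](=[O:7])C1OCCO1` carries two methyl groups and one hydrogen, and its fourth bond goes to C8. C8 is a carbonyl carbon: it holds O7 by a double bond, and its third partner is a ring carbon. The ring is five-membered, made of three carbons and two oxygens; the carbon that bears the carbonyl group stands between the two oxygens, as an acetal carbon, and the other two ring carbons are methylene groups.

As drawn, from left to right, this step is a 1,2-shift of silicon from carbon to oxygen in an acylsilane.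

The product `C[SiH:5](C)[O:7][C:8]C1OCCO1` is an isomer of the reactant, and both are neutral as drawn. Si5-O7 forms, the one new bond on the product side, and Si5-C8 breaks. C8-O7 drops to a single bond. O7 stands between Si5 and C8 with two neighbours. C8 has two neighbours as drawn, O7 and the acetal carbon, and carries no hydrogen. It is a carbene carbon, with the silyloxy group and the ring as its two substituents.

Only the level of the energy changes: the geometries are those of B3LYP-D3(BJ)/def2-SVP; electronic energies in the gas phase are used throughout; by reaction energy is meant the difference between the reactant and the product, each at its lowest located minimum.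

This step's reaction energy is 31.3 kcal/mol at B3LYP/def2-SVP and 33.7 kcal/mol at B3LYP-D3(BJ)/def2-SVP: a shift of +2.4 kcal/mol.

Over 105 counted steps of this class, the shift has a median of +1.8 kcal/mol, eight of ten from +0.9 kcal/mol to +2.8 kcal/mol; among those counted, this step lies inside that span.

On a further step of the class, its reaction energy at B3LYP/def2-SVP plus 1.8 kcal/mol stands for the one at B3LYP-D3(BJ)/def2-SVP, with a margin of 1.0 kcal/mol (how far the span above reaches from its median); what the margin covers is the shift's spread among the counted steps, not the error of either level.

On this step: 31.3 kcal/mol plus 1.8 kcal/mol gives 33.1 kcal/mol; at B3LYP-D3(BJ)/def2-SVP the calculation gives 33.7 kcal/mol; the difference, 0.6 kcal/mol, is inside the margin. With the geometries unchanged, a better level, ωB97M-V/def2-TZVP, gives this step a reaction energy of +26.7 kcal/mol.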